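I start with the drawing: `COC(=O)[C:4](C)=[N+:6]=[N-:3].CO[C:7]#[C:2]C>>COC(=O)[C@:4]1(C)[N:6]=[N:3][C:2](C)=[C:7]1OC`. C4 carries the ester group and a methyl group, and it is double-bonded to N6, which is double-bonded to N3. C7 carries the methoxy group and C2 carries a methyl group, and these two carbons share the triple bond. C4-C7 forms. N3-C2 forms. A ring of five atoms closes.

The step drawn here, read from left to right, is a 1,3-dipolar cycloaddition of a diazo compound to an alkyne.

What is open? How high is the saddle point of this step? Which kind of energy do I quote? From which zero do I count?

I settle the convention now: the level is ωB97M-V/def2-TZVP//B3LYP-D3(BJ)/def2-SVP in the gas phase, the energies are given in electronic energy and a barrier is counted from the separated molecules, unless something else is named. I begin with the bare electronic energy, where the calculation has a 17.5 kcal/mol barrier at ωB97M-V/def2-TZVP//B3LYP-D3(BJ)/def2-SVP in the gas phase, in electronic energy, above the separated molecules. Zero-point energy comes next, and I write down an 18.3 kcal/mol barrier at ωB97M-V/def2-TZVP//B3LYP-D3(BJ)/def2-SVP in the gas phase, in electronic energy with zero-point energy, above the separated molecules. Now enthalpy, with a 17.7 kcal/mol barrier at ωB97M-V/def2-TZVP//B3LYP-D3(BJ)/def2-SVP in the gas phase, in enthalpy, above the separated molecules.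

Free energy is the next kind on my way. The free energy of activation is the free energy of the saddle point minus the free energy of the starting point. The step carries a 31.9 kcal/mol barrier at ωB97M-V/def2-TZVP//B3LYP-D3(BJ)/def2-SVP in the gas phase, in free energy (harmonic, 1 atm), above the separated molecules. I treat the low modes differently and note a 32.2 kcal/mol barrier at ωB97M-V/def2-TZVP//B3LYP-D3(BJ)/def2-SVP in the gas phase, in free energy (low modes after Grimme, 1 atm), above the separated molecules. I change the standard state and note a 30.0 kcal/mol barrier at ωB97M-V/def2-TZVP//B3LYP-D3(BJ)/def2-SVP in the gas phase, in free energy (harmonic, 1 M), above the separated molecules. With both changes in place, I have a 30.3 kcal/mol barrier at ωB97M-V/def2-TZVP//B3LYP-D3(BJ)/def2-SVP in the gas phase, in free energy (low modes after Grimme, 1 M), above the separated molecules.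

Now the zero. Up to here I have counted from the separated molecules. The two partners also form a complex at the reactant end of the path. That minimum is my second zero. The saddle point carries a 24.6 kcal/mol barrier at ωB97M-V/def2-TZVP//B3LYP-D3(BJ)/def2-SVP in the gas phase, in electronic energy, above the complex of the two partners. In free energy, I note a 27.0 kcal/mol barrier at ωB97M-V/def2-TZVP//B3LYP-D3(BJ)/def2-SVP in the gas phase, in free energy (harmonic, 1 atm), above the complex of the two partners.

How far apart do the two zeros lie? Counted from the complex of the two partners the barrier in electronic energy at B3LYP-D3(BJ)/def2-SVP in the gas phase is 10.1 kcal/mol higher than counted from the separated molecules. Keep basis-set superposition in mind: with a double-zeta basis, partners that sit close use each other's basis functions, so the complex and the saddle point both come out a few kcal/mol too low relative to the separated molecules.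

Where does the step lead? The step has a reaction energy of -50.1 kcal/mol at ωB97M-V/def2-TZVP//B3LYP-D3(BJ)/def2-SVP in the gas phase, in electronic energy, between the minima at the two ends of the path. The path has a reaction energy of -43.4 kcal/mol at B3LYP-D3(BJ)/def2-SVP in the gas phase, in electronic energy, between the minima at the two ends of the path.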